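The groups on and next to the reacting atoms can be read off the reaction as drawn, `O=c1o[cH:6][cH:4][cH:9][cH:8]1.COB(OC)/[CH:1]=[CH:7]/C>>COB(OC)[C@@H:1]1[C@@H:6]2OC(=O)[C@@H:8]([CH:9]=[CH:4]2)[C@H:7]1C`. The step drawn here, read from left to right, is a Diels-Alder reaction of a 2-pyrone with an alkene. The pyrone `O=c1[cH:8][cH:9][cH:4][cH:6]o1` is a six-membered ring of five carbons and one oxygen, and the carbon between that ring oxygen and C8 carries the carbonyl group. The other four ring carbons run in the order C6, C4, C9, C8, and each bears one hydrogen. At one end of this chain, C6 is bonded to the ring oxygen; at the other end, C8 is bonded to the carbonyl carbon. The alkene `C/[CH:7]=[CH:1]/B(OC)OC` has one hydrogen on each of its two carbons. Its C1 also bears a boron atom with two methoxy groups, and its C7 bears a methyl group. Two bonds form between the two molecules. C8-C7 forms between the carbon next to the carbonyl group and the methyl-bearing carbon. C6-C1 forms between the carbon bearing the ring oxygen and the boron-bearing carbon. In the same step, C7-C1 drops to a single bond, C4-C6 drops to a single bond, C8-C9 drops to a single bond, and C9-C4 rises to a double bond. The product `COB(OC)[C@H:1]1[C@H:7](C)[C@@H:8]2[CH:9]=[CH:4][C@H:6]1OC2=O` holds a new six-membered carbon ring of C1, C7, C8, C9, C4 and C6, spanned from C6 to C8 by the ring oxygen and the carbonyl carbon. Measured from the separated molecules, the two barriers share one level, B3LYP-D3(BJ)/def2-SVP in the gas phase, which also gave geometries and harmonic frequencies; in this class two molecules meet at the saddle point. The zero-point energy is the vibrational energy left at absolute zero; the saddle point's share less the starting point's is added to the electronic barrier. This step's barrier is 14.1 kcal/mol in electronic energy and 16.0 kcal/mol with zero-point energy: a correction of +1.9 kcal/mol. Counted over 180 of the class's steps, the correction has a median of +1.5 kcal/mol; the middle four fifths reach from +1.3 kcal/mol to +1.7 kcal/mol; the step told here lies over that range. With only the electronic barrier of a further step in hand: add 1.5 kcal/mol, keep 0.2 kcal/mol as margin; at least four of five counted steps lay inside. Applied here the rule yields 15.6 kcal/mol, the calculation 16.0 kcal/mol; that leaves 0.4 kcal/mol, which is outside the margin.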